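A: First sight of the structures: `Fc1cc(F)cc(/[CH:6]=[O+:1]/[BH3-:7])c1>>Fc1cc(F)cc([CH2:6][O:1][BH2:7])c1`. The forecaster thought of the adduct as a charged pair, with a negative boron beside a positive oxygen.

B: What can be read off the drawing alone?

A: O1 carries a formal positive charge and B7 a formal negative charge. C6 is double-bonded to O1, and H7 is bonded to B7. On the right, the former H7 is bonded to C6, and O1 is still bonded to B7. H7-C6 forms and B7-H7 breaks, while C6-O1 drops to a single bond. Two fluorines stand on the ring, each meta to the ring carbon that bears C6.

A: As drawn, from left to right, this step is a hydride shift from boron to carbon in the Lewis adduct of a borane and a carbonyl compound.

B: What did the forecaster make of those charges?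

A: The forecaster reasoned that they would leave C6 strongly electrophilic and the hydride strongly nucleophilic. It argued that the transfer would relieve the separation of charge.

B: And the two fluorines?

A: In the forecaster's view they would draw electron density out of the ring and away from C6. That should activate C6 further toward attack by the hydride.

B: What stood against all that?

A: The forecaster expected a cost in geometry. The angle at O1 would have to close so that H7 could reach C6. The forecaster concluded that the activation would outweigh that cost, and it expected the electron-poor aryl group to push the barrier down a little further.

B: What did it want from the transition state?

A: The forecaster reasoned that a good hydride donor meeting a cationic carbon should give a transition state toward the reactant side. It argued that a strongly exothermic step would lean the same way, so it would call the position early. It expected B7-H7 to be stretched only moderately and H7-C6 to be still long.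

B: Now the calculation. What are the ground rules for its energies?

A: What follows is electronic energy with zero-point energy at ωB97M-V/def2-TZVP on geometries from B3LYP-D3(BJ)/def2-SVP in the gas phase wherever nothing else is named, with each barrier counted from the reactant at its lowest located minimum.

B: What does the whole step deliver?

A: Between the two sides the calculation puts a reaction energy in electronic energy with zero-point energy between the separate, relaxed molecules of the two sides at ωB97M-V/def2-TZVP//B3LYP-D3(BJ)/def2-SVP in the gas phase that comes to -34.4 kcal/mol. The path has a single stage.

B: How high is the climb along it?

A: On the geometries optimised at B3LYP-D3(BJ)/def2-SVP, the saddle point's and those of the minima on both sides, the barrier in electronic energy with zero-point energy above the reactant at its lowest located minimum in the gas phase comes to 14.5 kcal/mol at B3LYP-D3(BJ)/def2-SVP, 13.6 kcal/mol at B3LYP-D3(BJ)/def2-TZVP, 12.6 kcal/mol at M06-2X/def2-TZVP, 11.8 kcal/mol at PBE0-D3(BJ)/def2-TZVP and 12.5 kcal/mol at ωB97M-V/def2-TZVP. The blind forecast of 11.0 kcal/mol for the barrier in electronic energy with zero-point energy above the reactant at its lowest located minimum at ωB97M-V/def2-TZVP//B3LYP-D3(BJ)/def2-SVP in the gas phase came out 1.5 kcal/mol too low, which counts as a hit.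

B: On to the geometry. Where is the forming bond?

A: The optimised structures have H7-C6 measuring 1.10 Å at the product end of the path and H7-C6 measuring 2.02 Å at the transition state. The forecast of 1.45 Å for H7-C6 came out 0.57 Å too short.

B: And the bond to boron?

A: Here the path offers B7-H7 measuring 1.22 Å at the reactant end of the path and B7-H7 measuring 1.25 Å at the transition state. The forecast of 1.35 Å for B7-H7 came out 0.10 Å too long, which counts as a hit.

B: That leaves the electronic side, and then the position of the transition state. What do the atoms in the transfer carry?

A: Bond orders are Wiberg bond orders in the IAO basis and charges are IAO charges, at B3LYP-D3(BJ)/def2-SVP. For boron the computed pair is B7 with a charge of -0.25 e at the reactant end of the path and B7 with a charge of -0.19 e at the transition state. The migrating hydrogen appears as H7 with a charge of -0.06 e at the reactant end of the path and H7 with a charge of -0.01 e at the transition state. The carbon completes the set with C6 with a charge of 0.25 e at the reactant end of the path and C6 with a charge of 0.29 e at the transition state.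

B: And the bond orders at the saddle point?

A: The two bonds of the transfer stand at a bond order of 0.08 for H7-C6 and a bond order of 0.84 for B7-H7. The other two bonds on the oxygen show a bond order of 1.43 for C6-O1 and a bond order of 0.59 for B7-O1.

B: How far have the forming and breaking bonds come, then, on the way from one end to the other?

A: H7-C6 has covered 9% of the way to its product bond order, and B7-H7 has covered 15% of the way to its product bond order. On average the two forming and breaking bonds stand at 12% of their change in bond order. The blind forecast that the transition state would be early holds: the transition state is early.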